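At the reactant end of the path stand two molecules. One is nitrous oxide, `[N-:2]=[N+:5]=[O:9]`, a chain of three atoms with N5 in the middle, N2 at one end and O9 at the other. The other is an alkyne, `COC(=O)C[C:8]#[C:6]C`, whose triple bond joins C8 to C6. C6 carries a methyl group; C8 carries a methylene group, and that methylene group leads on to the methyl ester. The reaction as drawn is `[N-:2]=[N+:5]=[O:9].COC(=O)C[C:8]#[C:6]C>>COC(=O)C[c:8]1[n:2][n:5][o:9][c:6]1C`. As drawn, from left to right, this step is a 1,3-dipolar cycloaddition of nitrous oxide to an alkyne.

Read from the drawing, two bonds form: O9-C6 and N2-C8. Both ends of the three-atom chain thus find a carbon of the alkyne, and a ring closes. The ring of the drawn product has five atoms: C8, N2, N5, O9 and C6. In it N5 stands between N2 and O9, as it did in the chain, and C6-C8 is the ring bond between the two carbons. The methyl group stays on C6 and the side chain with the ester group stays on C8, outside the ring, and every atom of both molecules is still present in the product. The ester group takes part in neither new bond. What the drawing leaves open is the height of the climb and the place of the transition state on the path.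

Energies enter from here on. What follows is electronic energy at B3LYP-D3(BJ)/def2-SVP in the gas phase, with each barrier counted from the complex of the two partners, wherever nothing else is named. Bond orders are Wiberg bond orders in the IAO basis. The atom pairs to watch are O9 with C6 and N2 with C8. 3% into the stretch of the path in which the bonds change, the electronic energy at B3LYP-D3(BJ)/def2-SVP in the gas phase stands at 19.4 kcal/mol above the complex of the two partners; O9-C6 is 2.45 Å long (bond order 0.06), N2-C8 is 2.38 Å long (0.08).

How high does the energy stand at the top of the path? The climb comes out as a barrier of 26.8 kcal/mol at B3LYP-D3(BJ)/def2-SVP in the gas phase, in electronic energy, above the complex of the two partners. The second level in the calculation gives a barrier of 30.9 kcal/mol at ωB97M-V/def2-TZVP//B3LYP-D3(BJ)/def2-SVP in the gas phase, in electronic energy, above the complex of the two partners. Where does the transition state lie? The transition state comes at 31% of the stretch of the path in which the bonds change. How far have the two forming bonds come at that point? Early or late is judged here by the bond orders: on average the two forming bonds have come 25% of their way at the transition state (early under 40%, late over 60%), which makes it early; the place on the way, in per cent of the stretch, is a second measure. Along the path the bonds change in one stage.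

Attention returns to O9-C6 and N2-C8. 50% into the stretch of the path in which the bonds change, the electronic energy at B3LYP-D3(BJ)/def2-SVP in the gas phase stands at 21.0 kcal/mol above the complex of the two partners; O9-C6 is 2.00 Å long (bond order 0.47), N2-C8 is 1.83 Å long (0.65). The point at 50% of that stretch is not the path's end: its energy stands 63.0 kcal/mol above the minimum at the product end of the path. The whole path has a -42.0 kcal/mol reaction energy at B3LYP-D3(BJ)/def2-SVP in the gas phase, in electronic energy, between the minima at the two ends of the path.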